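Here is `C[NH:2][C:12](C)(C)[CH2:6][O:11]O`, the starting structure of the first reaction, and beside it we write `CC(N[CH:3]([NH2:13])[CH3:1])[C:4](C)=[CH2:14]`, the starting structure of the second reaction.

We begin with the first reaction's molecule. It is a short chain with two heteroatom groups on neighbouring carbons. C12 bears two methyl groups, the nitrogen N2 and the methylene carbon C6. N2 is a secondary amine nitrogen: it carries one methyl group and one hydrogen besides its link to C12. C6 carries two hydrogens and the oxygen O11. O11 is the inner oxygen of a hydroperoxy group, whose outer oxygen bears the hydrogen. The drawing has no ring and no multiple bond.

What it becomes is `C[NH:2][CH2:6][C:12](C)(C)[O:11]O`. We read the change bond by bond. C12-N2 breaks and C6-N2 forms, which moves the methylamino group from the carbon with the two methyl groups to the methylene carbon. C6-O11 breaks and C12-O11 forms, which moves the hydroperoxy group the opposite way. The two groups trade places across the carbon-carbon link between C12 and C6, and that link itself stays. The oxygen-oxygen bond stays too, and every bond to hydrogen with it. At the end the hydroperoxy group sits on a carbon with three carbon partners. Two bonds form, two break, and the reacting atoms N2, C6, O11 and C12 form a ring of four atoms at the saddle point.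

Now the second reaction's molecule. An unlabelled secondary amine nitrogen stands in the middle and joins two carbon arms. One arm begins at C3, a carbon with one hydrogen that also bears the primary amino group N13 and the methyl carbon C1. H1 is one of the three hydrogens on C1. The other arm begins at an unlabelled carbon with one hydrogen and one methyl group, and it goes on to C4. C4 bears a methyl group and is doubly bonded to the terminal methylene carbon C14.

The product is `CC(N[CH:3]=[CH2:1])[C:4](C)([CH3:14])[NH2:13]`. C3-N13 breaks and C4-N13 forms: the amino group leaves the carbon between the two nitrogens and lands on the inner carbon of the alkene. C1-H1 breaks and C14-H1 forms: a hydrogen goes from the methyl group to the methylene end. C3-C1 rises to a double bond, and C4-C14 drops to a single bond. At the end the linking nitrogen bears a vinyl group made of C3 and C1, the old alkene is gone, C14 is a methyl carbon, and C4 holds the amino group N13. Two bonds form and two break here too, and the reacting atoms H1, C1, C3, N13, C4 and C14 form a ring of six atoms at the saddle point.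

We step back from the board. In each drawing a nitrogen group leaves one carbon and is taken up by another carbon of the same molecule, and a second group travels in the same step. In each the product is an isomer of what we began with. The travelling partner of the nitrogen is a hydroperoxy group in the first reaction and a hydrogen atom in the second reaction. The first reaction has oxygen in it and single bonds throughout; the second reaction has two nitrogens, an alkene at the start and a different alkene at the end.

Reading both drawings for what goes in, what comes out and where hydrogen takes part, we note that one or more of the bonds that form or break in the second reaction end at a hydrogen atom, in the first reaction none does; both start from one molecule and end as one.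

Each barrier is counted from the minimum at the reactant end of the path; all stand at ωB97M-V/def2-TZVP on geometries from B3LYP-D3(BJ)/def2-SVP in the gas phase. Zero-point and thermal terms come from a frequency calculation at B3LYP-D3(BJ)/def2-SVP, at 298.15 K. For the first reaction, in kcal/mol: 70.9 in electronic energy, 68.0 with zero-point energy, 68.4 as an enthalpy, 67.9 as a free energy (harmonic, 1 atm), 67.6 as a free energy (low modes after Grimme, 1 M). The second reaction's barrier in kcal/mol: electronic energy 71.1; with zero-point energy 68.2; enthalpy 67.1; free energy (harmonic, 1 atm) 70.2; free energy (low modes after Grimme, 1 M) 69.6. From 1 atm to 1 M neither free-energy barrier moves: in each reaction one species becomes one saddle point. The low modes' treatment after Grimme moves the first reaction's barrier by -0.3 and the second's by -0.6 kcal/mol in the last step, apart from the standard state.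

The swap of nitrogen and oxygen on neighbouring carbons belongs to a family of computed reactions: among the 2,894 reactions from one molecule with no hydrogen among the atoms whose bonds form or break, whose changing bonds close a ring of four, the zero-point step has a median of -1.9 and its first and last tenth at -3.3 and -0.8 kcal/mol: the first reaction's, -2.9 kcal/mol, lies between these two tenths. Likewise the hand-over of H1 from C1 to C14 has its family: among the 830 reactions from one molecule, where a hydrogen goes from carbon to carbon, the zero-point step has a median of -3.7 and its first and last tenth at -5.2 and -2.7 kcal/mol: the second reaction's, -2.9 kcal/mol, lies between these two tenths. Setting the four-atom swap next to the six-atom transfer, the calculation finds that zero-point energy shifts the first reaction's barrier by -2.9 and the second's by -2.9 kcal/mol: the two steps are about the same. Bonds to hydrogen are what we count next off the two starting drawings: above 2,500 cm-1 the first reaction has thirteen modes in the reactant and thirteen at the saddle point, the second sixteen and fifteen; in both the first count equals the number of bonds to hydrogen atoms. In the second reaction C1-H1 breaks and C14-H1 forms, and of the two zero-point steps the modes above 2,500 cm-1 give +0.7 in the first reaction and -5.0 kcal/mol in the second, 5.7 kcal/mol apart, the lower in the second reaction; all other modes together give -3.6 in the first and +2.1 kcal/mol in the second. Pairs built like ours, one partner with a hydrogen in the changing ring and one free of it, have been counted too: this pair's two zero-point steps are about the same; in 79 of 100 pairs of this kind the zero-point step is the lower where a hydrogen is among the atoms whose bonds form or break. At the end of the board, with the swap on the left and the transfer on the right, in electronic energy the two barriers lie within 1.0 kcal/mol of each other; in free energy (low modes after Grimme, 1 M) the second reaction's is the higher by 2.0 kcal/mol.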